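`C[c:5]1[n:8][n:9][n:4](C2CC2)[n:3]1`

Two bonds have to be broken, C5-N8 and N4-N9, in `C[c:5]1[n:8][n:9][n:4](C2CC2)[n:3]1>>C[C:5]#[N+:3][N-:4]C1CC1.[N:8]#[N:9]`. As drawn, from left to right, this step is a loss of dinitrogen from a 2-substituted tetrazole to a nitrile imine. The reactant is a five-membered ring of one carbon and four nitrogen atoms, in which C5 stands between N3 and N8, and N9 links N8 to N4. C5 carries a methyl group and N4 a cyclopropyl group. Breaking C5-N8 and N4-N9 cuts the ring into two fragments. One fragment, N8 and N9, leaves as dinitrogen, in which N9-N8 is a triple bond. The other fragment is an open chain of C5, N3 and N4, with N3 at its centre. In this chain C5-N3 is a triple bond, N3 bears a positive formal charge and N4 a negative formal charge. Each of the two products is neutral overall. The barriers told here are electronic energies, all at B3LYP-D3(BJ)/def2-SVP; a barrier is counted from the reactant at its lowest located minimum; no structure was relaxed in a solvent model: each such model acts on the gas-phase geometries as they are. For this step a barrier of 45.8 kcal/mol in a conductor-like polarizable continuum model of acetonitrile stands beside one of 46.7 kcal/mol in the SMD (solvation model based on density) continuum model of acetonitrile: the change of model shifts the barrier by +0.9 kcal/mol. With 274 steps of this class counted, the shifts centre on a median of +1.1 kcal/mol, with eight of ten inside +0.7 kcal/mol to +1.3 kcal/mol; this step belongs to those counted and lies within that span. Where a further step of this class comes in, its barrier in the conductor-like model of acetonitrile plus 1.1 kcal/mol stands for the one in the SMD model of acetonitrile, plus or minus 0.4 kcal/mol, the farthest that the span runs from its median; the margin tells how well the one model's barrier can stand in for the other's, nothing on either model's accuracy. Taking this step as the case, 45.8 kcal/mol plus 1.1 kcal/mol is 46.9 kcal/mol, and the calculation in the SMD model of acetonitrile has 46.7 kcal/mol; the gap, 0.2 kcal/mol, lies inside the margin; without the 1.1 kcal/mol of the rule the gap is 0.9 kcal/mol.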